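`C[C:1]#[N+:2][CH2-:3].CCO[CH:8]=[C:4](C)C`

Two bonds have to be made, C1-C8 and C3-C4, in the reaction `C[C:1]#[N+:2][CH2-:3].CCO[CH:8]=[C:4](C)C>>CCO[C@H:8]1[C:1](C)=[N:2][CH2:3][C:4]1(C)C`. No pair of atoms loses its bond altogether, C1-N2 drops from a triple to a double bond, and C8-C4 drops to a single bond.

The first partner, `C[C:1]#[N+:2][CH2-:3]`, is a chain of three heavy atoms with a methyl group on its carbon end. C1 carries that methyl group and is triply bonded to the positively charged N2, and N2 is joined to C3, a methylene end with a formal negative charge. The second partner, `CCO[CH:8]=[C:4](C)C`, has a double bond between C8 and C4. C8 carries an ethoxy group and a hydrogen, and C4 carries two methyl groups. C1 and C3 are the two ends of the chain through N2, C8 and C4 are the two ends of the double bond, and the labels pair C1 with C8 and C3 with C4.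

The product `CCO[C@H:8]1[C:1](C)=[N:2][CH2:3][C:4]1(C)C` holds a five-membered ring of four carbons and one nitrogen. In it C8 carries the ethoxy group, C1 keeps its methyl group, and C4 carries both of its methyl groups and is bonded to C3.

As drawn, from left to right, this step is a 1,3-dipolar cycloaddition of a nitrile ylide to an alkene.

Energies and bond orders enter from here on. Unless something else is named, an energy here is an electronic energy at B3LYP-D3(BJ)/def2-SVP in the gas phase and a barrier is counted from the complex of the two partners. The bond orders are of Wiberg's kind, in the IAO basis. The distances to read are C1-C8 and C3-C4: at 24% of the stretch of the path in which the bonds change, the electronic energy at B3LYP-D3(BJ)/def2-SVP in the gas phase is 15.0 kcal/mol above the complex of the two partners, with C1-C8 at 2.45 Å (bond order 0.15), C3-C4 at 2.66 Å (0.13).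

Where on this stretch does the transition state lie? The transition state lies at 35% of the stretch of the path in which the bonds change. Read C1-C8 and C3-C4 at this place: at 35% of the stretch of the path in which the bonds change, the electronic energy at B3LYP-D3(BJ)/def2-SVP in the gas phase is 16.2 kcal/mol above the complex of the two partners, with C1-C8 at 2.34 Å (bond order 0.25), C3-C4 at 2.52 Å (0.23).

How does this transition state stand on the scale from early to late? Early or late is judged here by the bond orders: on average the two forming bonds have come 25% of their way at the transition state (early under 40%, late over 60%), which makes it early; the place on the way, in per cent of the stretch, is a second measure.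

How high is the saddle point? The calculation gives a 16.2 kcal/mol barrier at B3LYP-D3(BJ)/def2-SVP in the gas phase, in electronic energy, above the complex of the two partners, beside a 17.1 kcal/mol barrier at ωB97M-V/def2-TZVP//B3LYP-D3(BJ)/def2-SVP in the gas phase, in electronic energy, above the complex of the two partners.

Do C1-C8 and C3-C4 change together, or one after the other? Along the path C1-C8 and C3-C4 change together. In figures, C1-C8 has made half of its change by 52% of the stretch of the path in which the bonds change, and C3-C4 has made half of its change by 53% of that stretch. The path runs in one stage.

Turn now to C1-C8 and C3-C4 at the other edge of the stretch: at 100% of the stretch of the path in which the bonds change, the electronic energy at B3LYP-D3(BJ)/def2-SVP in the gas phase is 44.3 kcal/mol below the complex of the two partners, with C1-C8 at 1.69 Å (bond order 0.90), C3-C4 at 1.69 Å (0.92).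

Yet the path goes on beyond the point at 100% of that stretch: the energy there is still 14.3 kcal/mol above the minimum at the product end of the path. The step has a reaction energy of -58.6 kcal/mol at B3LYP-D3(BJ)/def2-SVP in the gas phase, in electronic energy, between the minima at the two ends of the path. On the same geometries the more reliable ωB97M-V/def2-TZVP gives this step a reaction energy of -68.6 kcal/mol.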